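`C[N-:8][N+:6]#[C:2]C(F)(F)F.CO[C@@H](C)[CH:4]=[O:5]`

What changes when this nitrile imine meets this aldehyde, and what does the barrier of the step come to?

The bonds change in a ring of five reacting atoms at the saddle point, N8, N6, C2, O5 and C4, and the labels in `C[N-:8][N+:6]#[C:2]C(F)(F)F.CO[C@@H](C)[CH:4]=[O:5]>>CO[C@@H](C)[C@H:4]1[N:8](C)[N:6]=[C:2](C(F)(F)F)[O:5]1` mark them. As drawn, from left to right, this step is a 1,3-dipolar cycloaddition of a nitrile imine to a carbonyl group.

Let us take the two molecules in turn. One is `C[N-:8][N+:6]#[C:2]C(F)(F)F`, which holds three of the reacting atoms in a chain. N8 carries a methyl group and a formal negative charge, and it is bonded to N6. N6 carries a formal positive charge and is joined by a triple bond to C2. C2 bears the trifluoromethyl group.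

The other molecule is `CO[C@@H](C)[CH:4]=[O:5]`. Its aldehyde group holds the remaining two reacting atoms: C4 bears a hydrogen and is double-bonded to O5. Next to C4 stands a stereocentre with a methoxy group, a methyl group and a hydrogen; this carbon is no reacting atom, and its substituents stay as drawn.

Now to the changes. Two bonds form: C2-O5 joins the carbon end of the nitrile imine to the carbonyl oxygen, and N8-C4 joins the methyl-bearing nitrogen to the carbonyl carbon. C2-N6 drops from a triple to a double bond, and O5-C4 drops to a single bond.

The product, `CO[C@@H](C)[C@@H:4]1[O:5][C:2](C(F)(F)F)=[N:6][N:8]1C`, is a five-membered ring closed by those two new bonds, and the formal charges of N8 and N6 are gone. C2 now bears the trifluoromethyl group and O5, with its double bond to N6. N8 bears its methyl group, N6 and C4. C4 bears a hydrogen, O5, N8 and the side chain, and it is drawn as a new stereocentre.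

B3LYP-D3(BJ)/def2-SVP for energies, geometries and harmonic frequencies alike, ideal gases at 298.15 K and 1 atm each; in this class two molecules meet at the saddle point, and barriers count from the separated molecules. A Gibbs free energy of activation adds to the electronic barrier the changes in zero-point energy, thermal enthalpy and, times minus the temperature, entropy. This reaction's barrier: 3.5 kcal/mol in electronic energy, 18.9 kcal/mol in free energy; the correction is +15.4 kcal/mol. The entropy term alone comes to +14.5 kcal/mol: at the saddle point two molecules move as one unit, and free motion has turned into vibration. Four in five of 39 counted reactions of the class show a correction from +12.8 kcal/mol to +14.8 kcal/mol, median +13.7 kcal/mol; here it lies over that range. What to try on a further reaction of the class: add 13.7 kcal/mol, allow a margin of 1.1 kcal/mol; at least four cases in five stayed inside that. 3.5 kcal/mol plus 13.7 kcal/mol makes 17.2 kcal/mol; computed: 18.9 kcal/mol; the gap, 1.7 kcal/mol, lies outside the margin.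

How often such an estimate holds was counted on some computed cases of the class; for further cases it may hold less often.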